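On seeing `c1cc(C2CCC2)cc([C:10]2=[CH:7][C:8](=[O:2])[C:4](=[O:6])[O:9]2)c1>>c1cc(C2CCC2)cc([C:10]([CH:7]=[C:8]=[O:2])=[O:9])c1.[C-:4]#[O+:6]`, the forecaster reasoned that C4 would leave with its oxygen O6 as the small product. As drawn, from left to right, this step is a loss of carbon monoxide from a furan-2,3-dione to an alpha-oxoketene. Start with what the drawing gives. The ring has five atoms: O9, C10, C7, C8 and C4. C4 is bonded to O9 and to C8 and carries O6 as a carbonyl oxygen, and C8 next to it carries O2. C10 bears the aryl ring, and that ring bears a cyclobutyl group. Two bonds break, O9-C4 and C4-C8. On the product side O9-C10 rises to a double bond, C7-C10 drops to a single bond, C8-C7 rises to a double bond and C4-O6 rises to a triple bond.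

The forecaster pictured both bonds to C4 breaking in one event, with C4-C8 the more advanced of the two. It reasoned that breaking C4-C8 would relieve the electron-poor dicarbonyl junction and let the ketene begin to form. It thought that O9-C4 would keep partial ester-like character until the lone pair on O9 was released into the enone system. The forecaster expected C4-C8 to be well stretched and O9-C4 to be only moderately lengthened. It reasoned that the barrier should pay for the rehybridization of C4 toward linear carbon monoxide and for the conjugation that the ring would give up. It concluded that two bonds so unequally loosened would give a central transition state.

Now for the calculation, and for what a chemist planning this step asks about straight away. How high is the climb? Energies are given in electronic energy at ωB97M-V/def2-TZVP//B3LYP-D3(BJ)/def2-SVP in the gas phase, unless something else is named, and a barrier is counted from the reactant at its lowest located minimum. For this step the calculation gives a 28.6 kcal/mol barrier in electronic energy above the reactant at its lowest located minimum at ωB97M-V/def2-TZVP//B3LYP-D3(BJ)/def2-SVP in the gas phase. The blind forecast of 32.0 kcal/mol for the barrier in electronic energy above the reactant at its lowest located minimum at ωB97M-V/def2-TZVP//B3LYP-D3(BJ)/def2-SVP in the gas phase was 3.4 kcal/mol too high. The balance of the whole step, ring on one side and the two products on the other, is a reaction energy in electronic energy between the separate, relaxed molecules of the two sides at ωB97M-V/def2-TZVP//B3LYP-D3(BJ)/def2-SVP in the gas phase that comes to 14.8 kcal/mol.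

Then the geometry, one bond at a time. The starting ring has O9-C4 at 1.39 Å at the reactant end of the path. The optimised saddle point has O9-C4 at 2.07 Å at the transition state. The forecast of 1.75 Å for O9-C4 was 0.32 Å too short. Turning to the carbon-carbon bond, the starting ring has C4-C8 at 1.56 Å at the reactant end of the path. The same saddle point has C4-C8 at 2.09 Å at the transition state. The forecast of 2.10 Å for C4-C8 was 0.01 Å too long, which counts as a hit.

Lengths alone leave open how much bonding remains in those two contacts. The charges are IAO charges and the bond orders are of Wiberg's kind, in the IAO basis, at B3LYP-D3(BJ)/def2-SVP. The structure at the saddle point has O9-C4 with a bond order of 0.25 at the transition state and C4-C8 with a bond order of 0.35. In the four-atom chain that stays behind, the same structure has O9-C10 with a bond order of 1.55, C8-C7 with a bond order of 1.45 and C7-C10 with a bond order of 1.20. The two carbonyl groups at the ring's old junction come in with C4-O6 with a bond order of 2.39 and O2-C8 with a bond order of 1.95.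

The charges on the three atoms around the breaking bonds are worth a look too. The ring oxygen goes from -0.32 e on O9 at the reactant end of the path to -0.42 e on O9 at the transition state. The leaving carbon goes from 0.47 e on C4 at the reactant end of the path to 0.27 e on C4 at the transition state. Its carbon neighbour goes from 0.29 e on C8 at the reactant end of the path to 0.43 e on C8 at the transition state.

What remains is the shape of the event as a whole. The path has a single stage. O9-C4 is further along than C4-C8 at the transition state. In numbers, O9-C4 stands at 75% of its change in bond order at the transition state, and C4-C8 stands at 60% of its change in bond order. The forecast that C4-C8 would be the more advanced of the two does not hold. On average the two breaking bonds stand at 68% of their change in bond order. The blind forecast that the transition state would be central does not hold: the transition state is late.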